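Student: What exactly is "the barrier" of this step, and how high is it?

Tutor: Start with the drawing: `C/[N+:7]([O-:3])=[CH:4]/C1CC1.C[C:5](C(F)F)=[CH2:1]>>C[N:7]1[O:3][CH2:1][C@:5](C)(C(F)F)[C@H:4]1C1CC1`. On the left, C4 carries a cyclopropyl group and is double-bonded to N7. N7 bears a methyl group and a formal positive charge, and its neighbour O3 bears the negative charge. In the alkene, C5 carries a methyl group and a difluoromethyl group, while C1 is a bare methylene end.

The step drawn here, read from left to right, is a 1,3-dipolar cycloaddition of a nitrone to an alkene. C4-C5 and O3-C1 are the new bonds, and C4-N7 and C5-C1 each drop to a single bond. The ring of the product holds five atoms.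

What should such a step cost? The forecaster reasoned that the difluoromethyl group slightly lowers the orbital energies of the alkene. The forecaster judged that the approach of C4 to a carbon already carrying two substituents outweighs this. A barrier somewhat above that of a simple nitrone plus ethylene would be the result.

The saddle point stays one structure, but the number quoted for it depends on the kind of energy, the zero, the level and the medium. Here is the convention: what follows is electronic energy at ωB97M-V/def2-TZVP on geometries from B3LYP-D3(BJ)/def2-SVP in the gas phase, with each barrier counted from the separated molecules, wherever nothing else is named. The calculation gives a 15.9 kcal/mol barrier in electronic energy above the separated molecules at ωB97M-V/def2-TZVP//B3LYP-D3(BJ)/def2-SVP in the gas phase. The blind forecast of 15.5 kcal/mol for the barrier in electronic energy above the separated molecules at ωB97M-V/def2-TZVP//B3LYP-D3(BJ)/def2-SVP in the gas phase was 0.4 kcal/mol too low, which counts as a hit.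

Now keep the structures and change only the method. Level after level on the same structures (the saddle point and the minima on both sides, from B3LYP-D3(BJ)/def2-SVP), the barrier in electronic energy above the separated molecules in the gas phase reads 10.3 kcal/mol at B3LYP-D3(BJ)/def2-SVP, 17.3 kcal/mol at B3LYP-D3(BJ)/def2-TZVP, 16.9 kcal/mol at M06-2X/def2-TZVP, 16.0 kcal/mol at ωB97X-D/6-311+G(d,p) and 15.9 kcal/mol at ωB97M-V/def2-TZVP. Take the shifts one at a time. In electronic energy in the gas phase, the change from B3LYP-D3(BJ)/def2-SVP to B3LYP-D3(BJ)/def2-TZVP//B3LYP-D3(BJ)/def2-SVP raises the barrier, counted from the separated molecules, by 7.0 kcal/mol. Next, in electronic energy in the gas phase, the change from B3LYP-D3(BJ)/def2-SVP to M06-2X/def2-TZVP//B3LYP-D3(BJ)/def2-SVP raises the barrier, counted from the separated molecules, by 6.6 kcal/mol. Finally, in electronic energy in the gas phase, the change from B3LYP-D3(BJ)/def2-SVP to ωB97X-D/6-311+G(d,p)//B3LYP-D3(BJ)/def2-SVP raises the barrier, counted from the separated molecules, by 5.7 kcal/mol.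

And where does the step lead? The forecaster reasoned that two pi bonds are traded for two sigma bonds, so the step should run downhill. The new quaternary carbon and the adjacent substituted ring atoms should give some of that energy back.

The path ends with a reaction energy that comes to -26.0 kcal/mol in electronic energy between the minima at the two ends of the path at ωB97M-V/def2-TZVP//B3LYP-D3(BJ)/def2-SVP in the gas phase. It also shows a reaction energy that comes to -19.4 kcal/mol in electronic energy between the minima at the two ends of the path at B3LYP-D3(BJ)/def2-SVP in the gas phase. The calculation adds a reaction energy that comes to -34.0 kcal/mol in electronic energy between the separate, relaxed molecules of the two sides at ωB97M-V/def2-TZVP//B3LYP-D3(BJ)/def2-SVP in the gas phase. The blind forecast of -26.0 kcal/mol for the reaction energy in electronic energy between the separate, relaxed molecules of the two sides at ωB97M-V/def2-TZVP//B3LYP-D3(BJ)/def2-SVP in the gas phase was 8.0 kcal/mol too high.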